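`CS[C:7](=[S:3])[O:1][CH2:2][CH2:4]c1cccc(Cl)c1`

Take H4-S3, H4-C4 and C2-O1 in `CS[C:7](=[S:3])[O:1][CH2:2][CH2:4]c1cccc(Cl)c1>>CS[C:7]([SH:3])=[O:1].Clc1cccc([CH:4]=[CH2:2])c1`: which of them has to be made, and which have to be broken? As drawn, from left to right, this step is a Chugaev elimination. You make H4-S3, and you break H4-C4 and C2-O1. What do you start from? On the left stands one molecule. Its C7 carries a methylthio group, a double bond to S3 and a single bond to O1. O1 is joined to C2, a methylene carbon, and C2 is joined to C4, another methylene carbon. C4 holds H4 and a benzene ring, and that ring has a chlorine meta to C4. What do you find on the right? You find two molecules. One is meta-chlorostyrene, with C4 and C2 as its alkene carbons: C4-C2 rises to a double bond. The other has C7 bearing the methylthio group, a double bond to O1 and a single bond to S3, and S3 now carries the former H4. O1-C7 rises to a double bond, C7-S3 drops to a single bond, and H4 passes from C4 to S3. And at the transition state? The reacting atoms form a ring of six atoms. By reaction energy is meant the difference between the separate, relaxed molecules of the two sides; electronic energies in the gas phase are used throughout; one set of geometries, optimised at B3LYP-D3(BJ)/def2-SVP, serves both levels. The reaction energy of this step is 6.3 kcal/mol at B3LYP/def2-SVP, 13.0 kcal/mol at B3LYP-D3(BJ)/def2-SVP, a shift of +6.7 kcal/mol. In this class, with 224 steps counted, the shift has its median at +7.8 kcal/mol; +5.5 kcal/mol to +10.0 kcal/mol holds eight of ten; among those counted, this step lies inside that span. As to a further step of the class, the reaction energy at B3LYP-D3(BJ)/def2-SVP is estimated as the one at B3LYP/def2-SVP plus 7.8 kcal/mol, give or take 2.3 kcal/mol, as far as that span reaches from the median; what the margin covers is the shift's spread among the counted steps, not the error of either level. Worked on this step, 6.3 kcal/mol plus 7.8 kcal/mol makes 14.1 kcal/mol, against 13.0 kcal/mol at B3LYP-D3(BJ)/def2-SVP, 1.1 kcal/mol away, inside the margin; without the median shift the two values lie 6.7 kcal/mol apart.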